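In `C[C:5]1(C)[O:7][CH:2]=[C:1]1c1ccoc1>>C[C:5](C)=[C:1](c1ccoc1)[CH:2]=[O:7]`, two methyl groups sit on C5, one hydrogen sits on C2, and a furan ring sits on C1, attached through a furan carbon that has no bond to the furan oxygen. The reactant is a cyclic enol ether: a four-membered ring of three carbons and one oxygen, with one carbon-carbon double bond inside the ring. C1 carries the furan ring and is bonded to both C2 and C5, doubly to C2 and singly to C5, and each of these two neighbours is bonded to O7. C5 carries no hydrogen, and neither does C1. In the reaction, O7-C5 breaks and the four-membered ring opens; in the same step O7-C2 rises to a double bond, C2-C1 drops to a single bond, and C1-C5 rises to a double bond. The product is an open-chain aldehyde, in which C2 is the carbonyl carbon, O7 is the carbonyl oxygen, and C1 and C5 are the two carbons of a new alkene.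

Of this reaction's class 58 reactions are computed by us and summarised on a card (the numbers of one class's reactions, counted together); each is, as drawn, a four-electron ring opening of a 2H-oxete; all of them start from 2H-oxete, 3-methyl-2H-oxete, or a 2,2-dimethyl-2H-oxete with a group at position 3. Electronic energies throughout, at ωB97M-V/def2-TZVP//B3LYP-D3(BJ)/def2-SVP in the gas phase; barriers are measured from the minimum at the reactant end of the path. Eight of ten barriers of the card lie between 25.6 kcal/mol and 30.1 kcal/mol; the median is 27.9 kcal/mol. With each member left out in turn, the median of the others misses its barrier by 1.4 kcal/mol on the mean and comes within two kcal/mol for 76% of them. Estimated from the other members alone, this reaction's barrier is 27.9 kcal/mol. 28.6 kcal/mol is the barrier from this reaction's own calculation. Among the card's barriers this one lies inside the span that holds eight of ten. The estimate missed by 0.7 kcal/mol, too low; that is smaller than the card's mean error of 1.4 kcal/mol. At the saddle point, for O7-C5 the card's middle eight tenths run from 2.06 Å to 2.12 Å, the card's estimate is 2.09 Å, the calculated length 2.07 Å.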